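Student: In `[H]/[N:2]=[NH+:9]/[C-:8](C)C.N#[C:3][CH3:6]>>C[C:8](C)([NH:9][NH:2][C:3]#N)[CH3:6]`, whose charge changes most toward the negative on the way to the transition state: that of the protonated nitrogen between the imino nitrogen and the carbanion carbon, or that of another atom?

Tutor: The drawing shows a chain of two nitrogens and a carbon with two methyl groups, and beside it a nitrile with one methyl group. C8-C6 forms, N2-C3 forms, C6-C3 breaks. Partner A is `[H]/[N:2]=[NH+:9]/[C-:8](C)C`, which bears N2, C8 and N9, and partner B is `[CH3:6][C:3]#N`, which bears C3 and C6. For the starting point, where the path begins, the two partners lie side by side in one complex.

In e, and in the order reactant end of the path, transition state, product end, the labelled atoms bear these IAO charges, at B3LYP-D3(BJ)/def2-SVP: C8 0.06, 0.20, 0.16; C6 -0.43, -0.53, -0.40; C3 0.16, 0.13, 0.18; N2 -0.58, -0.28, -0.25; N9 0.02, -0.13, -0.31.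

N9 is the middle atom of the chain, drawn with a positive formal charge and one hydrogen, joined to N2 on one side and to C8 on the other. In the calculation, on the way to the transition state N9 has become more negative by 0.15 e: the largest such shift among the labelled atoms. N2 is the terminal nitrogen of the chain, drawn with one hydrogen and a double bond to N9. At that end of the chain, among the labelled atoms N2 has become more positive by 0.30 e on the way to the transition state, more than any other. Counting all atoms of each molecule, partner A as a whole bears a net charge of +0.42 e at the transition state: it has given up that much negative charge to the other partner.

Once more in the order reactant end of the path, transition state, product end, the bonds that change, besides N2-N9, which goes from double to single in the drawing, have these Wiberg orders (IAO basis, at B3LYP-D3(BJ)/def2-SVP): C8-C6 0.01, 0.31, 0.99; N2-C3 0.00, 0.94, 1.19; C6-C3 1.08, 0.50, 0.00; C8-N9 1.49, 1.32, 0.96.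

N2-C3 joins the terminal nitrogen to the cyano carbon, and C8-C6 joins the carbon with two methyl groups to the methyl carbon of the nitrile. By the computed orders, of the bonds that form or break, N2-C3, which forms, has come furthest at the transition state, 79% of its change in bond order, and C8-C6, which forms, least, 31%. N9 sits next to both bonds in the chain, being joined to N2 and to C8. A synchronicity of 1 would mean that the bonds that form or break (C8-C6, N2-C3 and C6-C3) have all gone through the same share of their change in bond order at the transition state; it is 0.78, and the bonds that only change their order are not counted in it.

For the transfer of the methyl group from C3 to C8 the calculation gives a barrier of 58.7 kcal/mol in electronic energy above the separated molecules at ωB97M-V/def2-TZVP//B3LYP-D3(BJ)/def2-SVP in the gas phase.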